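Bonds to sort out in `COc1ccc([C:3](=[O:6])[Si:9](C)(C)C)cc1>>COc1ccc([C:3][O:6][Si:9](C)(C)C)cc1`: Si9-O6 forms, Si9-C3 breaks. The step drawn here, read from left to right, is a 1,2-shift of silicon from carbon to oxygen in an acylsilane. Left side, `COc1ccc([C:3](=[O:6])[Si:9](C)(C)C)cc1`: a benzene ring with a methoxy group on one carbon and, on the ring carbon para to it, the carbonyl carbon C3. C3 has three neighbours as drawn: that ring carbon, O6 through a double bond, and Si9. Si9 is the silicon of a trimethylsilyl group, so on this side its four neighbours are three methyl carbons and C3. O6 is a terminal carbonyl oxygen, bonded to C3 alone. Right side, `COc1ccc([C:3][O:6][Si:9](C)(C)C)cc1`: a neutral siloxycarbene, with no formal charge anywhere in the drawing. C3 has two neighbours here, the ring carbon and O6, and carries no hydrogen. Counting drawn bonds at C3 gives four on the left and two on the right. C3-O6 drops to a single bond. O6 is a two-connected oxygen on this side, bridging C3 and Si9. The four neighbours of Si9 are now three methyl carbons and O6. The energies are electronic, in the gas phase; reaction energies are differences between the reactant and the product, each at its lowest located minimum; only the level of the energy changes: the geometries are those of B3LYP-D3(BJ)/def2-SVP. This step's reaction energy is 20.6 kcal/mol at M06-2X/def2-TZVP and 21.1 kcal/mol at ωB97M-V/def2-TZVP: a shift of +0.5 kcal/mol. Among the 105 steps counted for this class, the shift has its median at +0.6 kcal/mol; +0.3 kcal/mol to +0.8 kcal/mol holds eight of ten; this step is among those counted and lies inside that span. Given a further step of the class, the reaction energy at ωB97M-V/def2-TZVP is estimated as the one at M06-2X/def2-TZVP plus 0.6 kcal/mol, allowing 0.3 kcal/mol, that span's farthest reach from its median; what the margin covers is the shift's spread among the counted steps, not the error of either level. On this step: 20.6 kcal/mol plus 0.6 kcal/mol gives 21.2 kcal/mol, where ωB97M-V/def2-TZVP gives 21.1 kcal/mol; the difference, 0.1 kcal/mol, is inside the margin.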